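What has to change between `C[c:5]1o[c:6](C)[c:1](C)[c:7]1N` and `C[C@@:5]12O[C@:6]1(C)[C:1](C)=[C:7]2N`? One new bond, C5-C6, forms between the two ring carbons that flank the oxygen. As drawn, C5-C7 drops to a single bond, C6-C1 drops to a single bond, and C7-C1 rises to a double bond. No bond of the drawn structure breaks. The five-membered ring of the starting molecule, with its oxygen, its three methyl groups and the amino group on C7, becomes a bicycle: a three-membered ring holding the oxygen, C5 and C6, fused along C5-C6 to a four-membered carbon ring.

A sceptic stops here and asks what must be known before any energy is quoted. Where were the structures found, and from which point is the climb counted? The convention comes before anything else: the level is B3LYP-D3(BJ)/def2-SVP in the gas phase and the energies are given in electronic energy, unless something else is named; a barrier is counted from the minimum at the reactant end of the path.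

How high is the saddle point above the starting minimum? The optimised structures yield a 97.3 kcal/mol barrier in electronic energy above the minimum at the reactant end of the path at B3LYP-D3(BJ)/def2-SVP in the gas phase. And where does the bicycle lie? For the two end points the calculation finds a reaction energy of 60.0 kcal/mol in electronic energy between the minima at the two ends of the path at B3LYP-D3(BJ)/def2-SVP in the gas phase.

That is a number at one level. What remains of it when the dispersion correction is taken away and the same set of optimised structures is kept? A single-point evaluation returns a 97.7 kcal/mol barrier in electronic energy above the minimum at the reactant end of the path at B3LYP/def2-SVP//B3LYP-D3(BJ)/def2-SVP in the gas phase. The accompanying value for the two ends is a reaction energy of 59.5 kcal/mol in electronic energy between the minima at the two ends of the path at B3LYP/def2-SVP//B3LYP-D3(BJ)/def2-SVP in the gas phase. As for the correction itself, at B3LYP-D3(BJ)/def2-SVP, in electronic energy, the D3(BJ) dispersion term moves the barrier, counted from the minimum at the reactant end of the path, by 0.4 kcal/mol, which counts as about the same.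

Next question: what does a level that differs in both its functional and its basis set say of this saddle point, again as single points on those structures? Here the result is a 96.5 kcal/mol barrier in electronic energy above the minimum at the reactant end of the path at ωB97M-V/def2-TZVP//B3LYP-D3(BJ)/def2-SVP in the gas phase. The end points at this level are separated by a reaction energy of 55.1 kcal/mol in electronic energy between the minima at the two ends of the path at ωB97M-V/def2-TZVP//B3LYP-D3(BJ)/def2-SVP in the gas phase. How wide is the gap to the geometry's own level for the barrier? Set side by side, in electronic energy in the gas phase, the change from B3LYP-D3(BJ)/def2-SVP to ωB97M-V/def2-TZVP//B3LYP-D3(BJ)/def2-SVP moves the barrier, counted from the minimum at the reactant end of the path, by 0.8 kcal/mol, which counts as about the same.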